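We begin at the reactant end of the path, where the two partners are still two molecules and every bond stands as drawn. Let us put the whole step on the board: `Fc1ccccc1[C:5]#[N+:2][S-:9].c1csc([CH:7]=[CH2:8])n1>>Fc1ccccc1[C:5]1=[N:2][S:9][C@H:7](c2nccs2)[CH2:8]1`.

Take the left partner. A benzene ring bears a fluorine, and the ring carbon next to the fluorine-bearing one is bonded to C5. C5 is triple-bonded to N2, which carries a formal positive charge. N2 is bonded to S9, which carries a formal negative charge. Now the other partner. A thiazole ring, with its sulfur and nitrogen, has the carbon between those two atoms bonded to C7. C7 is double-bonded to C8, a methylene end.

The step drawn here, read from left to right, is a 1,3-dipolar cycloaddition of a nitrile sulfide to an alkene.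

Now we read across the arrow. The drawn product holds a five-membered ring. Going round it we meet C5, N2, S9, C7 and C8. Two bonds form: C5-C8 and S9-C7. C8-C7 drops to a single bond. C5-N2 is drawn triple on the left and double on the right. The bond between N2 and S9 stays in place, the thiazole ring stays on C7, the fluorinated ring stays on C5, and the drawn product has lost both formal charges.

That leaves us with open questions. How high is the climb? Where on the path does the transition state lie? How many stages does the path have? And where do the two pairs of atoms stand as we walk along it?

We need our conventions on the board. What follows is electronic energy at B3LYP-D3(BJ)/def2-SVP in the gas phase wherever nothing else is named, with each barrier counted from the complex of the two partners. Charges are IAO charges and bond orders are Wiberg bond orders in the IAO basis.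

Let us start walking, with our eyes on the two pairs of atoms that the new bonds join. In the calculation, at 25% of the stretch of the path in which the bonds change the electronic energy at B3LYP-D3(BJ)/def2-SVP in the gas phase is 12.1 kcal/mol above the complex of the two partners, with C5-C8 at 2.36 Å (bond order 0.18), S9-C7 at 2.92 Å (0.13).

Our next stop is the top of the climb. Where is it? The transition state comes at 33% of the stretch of the path in which the bonds change. Judged by how far the bond changes have come, the transition state is early. How high is it? The calculation places at this saddle point a barrier in electronic energy above the complex of the two partners at B3LYP-D3(BJ)/def2-SVP in the gas phase that comes to 12.8 kcal/mol. Right beside it stands a barrier in electronic energy above the complex of the two partners at ωB97M-V/def2-TZVP//B3LYP-D3(BJ)/def2-SVP in the gas phase that comes to 15.4 kcal/mol.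

What does the path do between its two ends? The path runs in one stage.

We walk on beyond the saddle point and look once more at the same two pairs of atoms. At 74% of the stretch of the path in which the bonds change the electronic energy at B3LYP-D3(BJ)/def2-SVP in the gas phase is 9.3 kcal/mol below the complex of the two partners, with C5-C8 at 1.60 Å (bond order 0.92), S9-C7 at 2.45 Å (0.62). The point at 74% of that stretch is not the path's end: its energy stands 20.1 kcal/mol above the minimum at the product end of the path. The whole path carries a reaction energy of -29.4 kcal/mol in electronic energy between the minima at the two ends of the path at B3LYP-D3(BJ)/def2-SVP in the gas phase. This step's reaction energy is better taken from ωB97M-V/def2-TZVP, which on the same geometries gives -40.6 kcal/mol.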